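Question: for `COC(=O)[C:2]1=[C:5](c2cccnc2)[C@@H:6]2O[C@H:4]1[CH:7]=[CH:9]2>>COC(=O)[C:2]#[C:5]c1cccnc1.o1[cH:6][cH:9][cH:7][cH:4]1`, how high is the barrier, and how far does the number differ from level to level?

C2 carries the methyl ester group and C5 carries the pyridine ring, and these two atoms are joined by the double bond C2-C5. Each of them is also bound to a bridgehead carbon: C2 to C4, and C5 to C6. C4 and C6 each carry one hydrogen and share the bridging oxygen. They are linked a second way through C7 and C9, which share the other double bond of the reactant. Two bonds must break, C6-C5 and C4-C2. Then C2-C5 rises to a triple bond, C6-C9 and C7-C4 each rise to a double bond, and C9-C7 drops to a single bond. As drawn, from left to right, this step is a retro-Diels-Alder loss of an alkyne from a 7-oxanorbornadiene to a furan.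

The saddle point and the minima on both sides were optimised at B3LYP-D3(BJ)/def2-SVP in the gas phase, and every other level here is a single point on those geometries. What does each level give for the barrier, and what for the reaction energy? How far does each barrier stand from the one at the geometry's own level?

For the energies that come now, barriers are counted from the reactant at its lowest located minimum; unless something else is named they are given in electronic energy, in the gas phase, at B3LYP-D3(BJ)/def2-SVP. The optimised structures yield a 35.6 kcal/mol barrier in electronic energy above the reactant at its lowest located minimum at B3LYP-D3(BJ)/def2-SVP in the gas phase. A first single point gives a 34.8 kcal/mol barrier in electronic energy above the reactant at its lowest located minimum at B3LYP/def2-SVP//B3LYP-D3(BJ)/def2-SVP in the gas phase. The next one comes to a 33.9 kcal/mol barrier in electronic energy above the reactant at its lowest located minimum at B3LYP-D3(BJ)/def2-TZVP//B3LYP-D3(BJ)/def2-SVP in the gas phase. Then stands a 37.6 kcal/mol barrier in electronic energy above the reactant at its lowest located minimum at M06-2X/def2-TZVP//B3LYP-D3(BJ)/def2-SVP in the gas phase. The last single point yields a 40.4 kcal/mol barrier in electronic energy above the reactant at its lowest located minimum at PBE0-D3(BJ)/def2-TZVP//B3LYP-D3(BJ)/def2-SVP in the gas phase.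

Now the other end of the step, where the alkyne and furan have parted. The optimised structures yield a 19.1 kcal/mol reaction energy in electronic energy between the separate, relaxed molecules of the two sides at B3LYP-D3(BJ)/def2-SVP in the gas phase. The first single point gives an 8.9 kcal/mol reaction energy in electronic energy between the separate, relaxed molecules of the two sides at B3LYP/def2-SVP//B3LYP-D3(BJ)/def2-SVP in the gas phase. The next one comes to a 13.0 kcal/mol reaction energy in electronic energy between the separate, relaxed molecules of the two sides at B3LYP-D3(BJ)/def2-TZVP//B3LYP-D3(BJ)/def2-SVP in the gas phase. Then stands a 15.0 kcal/mol reaction energy in electronic energy between the separate, relaxed molecules of the two sides at M06-2X/def2-TZVP//B3LYP-D3(BJ)/def2-SVP in the gas phase. The last single point yields a 22.9 kcal/mol reaction energy in electronic energy between the separate, relaxed molecules of the two sides at PBE0-D3(BJ)/def2-TZVP//B3LYP-D3(BJ)/def2-SVP in the gas phase.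

What remains is the distance of each barrier from the geometry's own level, taken in the same order. First, in electronic energy in the gas phase, the change from B3LYP-D3(BJ)/def2-SVP to B3LYP/def2-SVP//B3LYP-D3(BJ)/def2-SVP moves the barrier, counted from the reactant at its lowest located minimum, by 0.8 kcal/mol, which counts as about the same. Next, in electronic energy in the gas phase, the change from B3LYP-D3(BJ)/def2-SVP to B3LYP-D3(BJ)/def2-TZVP//B3LYP-D3(BJ)/def2-SVP lowers the barrier, counted from the reactant at its lowest located minimum, by 1.7 kcal/mol. Then, in electronic energy in the gas phase, the change from B3LYP-D3(BJ)/def2-SVP to M06-2X/def2-TZVP//B3LYP-D3(BJ)/def2-SVP raises the barrier, counted from the reactant at its lowest located minimum, by 2.0 kcal/mol. Finally, in electronic energy in the gas phase, the change from B3LYP-D3(BJ)/def2-SVP to PBE0-D3(BJ)/def2-TZVP//B3LYP-D3(BJ)/def2-SVP raises the barrier, counted from the reactant at its lowest located minimum, by 4.8 kcal/mol.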